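The bonds at issue stand in `c1cc([C@H:4]([CH:6]=[CH2:1])[O:7][C:9]#[N:8])co1>>c1cc(/[CH:4]=[CH:6]/[CH2:1][N:8]=[C:9]=[O:7])co1`. N8-C1 forms. O7-C4 breaks. As drawn, from left to right, this step is a [3,3]-sigmatropic rearrangement of an allylic cyanate or thiocyanate to an isocyanate or isothiocyanate. The reactant, `[CH2:1]=[CH:6][C@H:4]([O:7][C:9]#[N:8])c1ccoc1`, is an allylic cyanate. Its cyanate group stands on C4 through O7, and C9 links O7 to the terminal nitrogen N8. C4 is a stereocentre as drawn and carries one hydrogen, O7, C6 and a furan ring, joined through a ring carbon that has no bond to the ring oxygen. C6 carries one hydrogen, and C1 is a methylene end with two hydrogens. The product, `[O:7]=[C:9]=[N:8][CH2:1]/[CH:6]=[CH:4]/c1ccoc1`, is an isocyanate in which N8 stands on C1, a methylene carbon between N8 and C6. O7 is now a terminal oxygen, and C9 is bonded to N8 and O7 alone. C4 is no stereocentre in this structure: it is an alkene carbon bearing the furan ring, and the alkene is trans as drawn, with the furan ring on C4 and C1 on C6. C4-C6 rises to a double bond, and C6-C1 drops to a single bond. C9-O7 rises to a double bond, and N8-C9, a triple bond in the reactant, drops to a double bond. Reaction energies are differences between the reactant and the product, each at its lowest located minimum; the two levels differ in how the energy is computed, not in the structures: the geometries are those of B3LYP-D3(BJ)/def2-SVP; the comparison is of electronic energies in the gas phase. From B3LYP-D3(BJ)/def2-SVP to ωB97M-V/def2-TZVP this step's reaction energy goes from -35.1 kcal/mol to -29.1 kcal/mol; that is a shift of +6.0 kcal/mol. For this class (378 counted steps), the shift has a median of +5.6 kcal/mol, eight of ten from +2.3 kcal/mol to +8.8 kcal/mol; among those counted, this step lies inside that span. With a further step of this class in hand, the estimate of the reaction energy at ωB97M-V/def2-TZVP is the value at B3LYP-D3(BJ)/def2-SVP plus 5.6 kcal/mol; 3.3 kcal/mol is the margin, as far as that span reaches from the median; that margin is on the change of level alone. Worked on this step, -35.1 kcal/mol plus 5.6 kcal/mol makes -29.5 kcal/mol, against -29.1 kcal/mol at ωB97M-V/def2-TZVP; the difference, 0.4 kcal/mol, is inside the margin.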